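`COC(=O)C[N+:3](=[CH2:4])[O-:6].O=C1OC[CH:2]=[CH:9]1`

The ring in which the bonds change has five atoms at the transition state, C4, N3, O6, C9 and C2 in turn around it, and the reaction as drawn shows where they stand: `COC(=O)C[N+:3](=[CH2:4])[O-:6].O=C1OC[CH:2]=[CH:9]1>>COC(=O)C[N:3]1[CH2:4][C@H:2]2COC(=O)[C@H:9]2[O:6]1`. This transition state is exo.

Which atoms does each molecule bring? The nitrone `[CH2:4]=[N+:3]([O-:6])CC(=O)OC` brings three of them: the methylene carbon C4, the nitrogen N3 and the oxygen O6. N3 carries a formal positive charge, O6 a formal negative charge, and C4-N3 is drawn as a double bond. N3 also bears a methylene group that leads on to the methyl ester. The lactone `O=C1[CH:9]=[CH:2]CO1` brings the other two, C2 and C9, joined by a double bond in its ring.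

What stands on those two carbons? C9 is bonded to the carbonyl carbon of the lactone. C2 is bonded to the ring methylene carbon, which carries the ring oxygen. Each of the two bears one hydrogen.

Which atoms of the two molecules end up joined? The drawn product `COC(=O)C[N:3]1[CH2:4][C@H:2]2COC(=O)[C@H:9]2[O:6]1` answers that: C4 is bonded to C2, and O6 is bonded to C9.

What does the product look like as a whole? It is bicyclic: an isoxazolidine ring and the lactone ring share C2 and C9, and both of these carbons are drawn as stereocentres. N3-O6 is drawn as a single bond in the nitrone and in the product. The ester side chain on N3 and the carbonyl group of the lactone stand unchanged in the drawing.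

How high is the barrier of this step?

Energies are electronic, at B3LYP-D3(BJ)/def2-SVP; the barrier is counted from the complex of the two partners; each number in a solvent rests on single points at the gas-phase geometries and is set against the gas phase; 0.5 kcal/mol or less counts as about the same. The calculation gives this step a barrier of 16.2 kcal/mol in the gas phase.

In acetonitrile the conductor-like model lowers the barrier by 1.3 kcal/mol and SMD lowers it by 1.7 kcal/mol. In toluene the conductor-like model lowers the barrier by 0.7 kcal/mol and SMD lowers it by 0.7 kcal/mol. Of the two solvents in the conductor-like model, acetonitrile gives the lower barrier, by 0.6 kcal/mol.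

By charge is meant the IAO charge. The labelled atoms are C4, N3 and O6 of the nitrone and C2 and C9 of the lactone; at them C4-C2 forms, O6-C9 forms, C4-N3 drops to a single bond and C2-C9 drops to a single bond. Signs aside, the labelled atoms bear 0.24 e less charge at the transition state than at the reactant end of the path. Take 100 steps computed alike whose labelled atoms bear over 0.10 e less charge, signs aside, at the transition state: acetonitrile in the conductor-like model lowers the barrier in 31 of them, leaves it about the same in 37 and raises it in 32; this step is among the 31 with the lower barrier; in SMD acetonitrile lowers this step's barrier.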